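`COC[C@H:4](C)[C:5](=O)[N:8]=[N+:6]=[N-:9]>>COC[C@H:4](C)[N:8]=[C:5]=O.[N:6]#[N:9]`

`COC(OC)[C@H:4](C)[C:5](=O)[N:8]=[N+:6]=[N-:9]>>COC(OC)[C@H:4](C)[N:8]=[C:5]=O.[N:6]#[N:9]`

One class holds both reactions shown: taken from left to right as drawn, either one is a Curtius rearrangement.

The two structures differ at a single place: the methoxymethyl member has a methoxymethyl group on C4, and the dimethoxymethyl member has a dimethoxymethyl group on C4. The carbon of that group bonded to C4 holds one methoxy group in the methoxymethyl member and two in the dimethoxymethyl member. On the left-hand side of each reaction stands one molecule, an acyl azide: C4 is bonded to the carbonyl carbon C5, C5 is bonded to N8, and N8, N6 and N9 make up the azide chain. On the right-hand side stand two molecules, an isocyanate and a nitrogen molecule. The isocyanate has N8 on C4, with C5 and its oxygen at the end of the chain. The nitrogen molecule is made of N6 and N9. The same bonds change in both reactions. C4-N8 forms. C4-C5 breaks, and N8-N6 breaks. C5-N8 rises to a double bond. N6-N9, a double bond as drawn on the left-hand side, is a triple bond on the right-hand side. The changed group sits on C4 on both sides of both reactions, directly on an atom whose bonds change.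

Lower means further towards the negative; at 1.0 kcal/mol or less apart, two reaction energies are too close to call; right-hand side less left-hand side, taken between the separate, relaxed molecules of the two sides: that is either member's reaction energy; in the solvent model no structure is relaxed again: reactants and products stand as optimised in the gas phase; neither the kind of energy nor the level changes: each number is an electronic reaction energy at B3LYP-D3(BJ)/def2-SVP.

In the gas phase, -46.1 kcal/mol is computed as the reaction energy of the methoxymethyl member, -45.2 kcal/mol as that of the dimethoxymethyl member; neither is named as the lower, since 0.9 kcal/mol is too close to call.

In a conductor-like polarizable continuum model of acetonitrile the methoxymethyl member shows a reaction energy of -46.1 kcal/mol, the dimethoxymethyl member one of -44.6 kcal/mol; the two differ by 1.5 kcal/mol, with the methoxymethyl member the lower.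

The difference, the dimethoxymethyl member's reaction energy less the methoxymethyl member's, is what a formal exchange would cost or give: the dimethoxymethyl member's reaction forwards together with the methoxymethyl member's backwards.

On going from the gas phase to the conductor-like model of acetonitrile the reaction energy of the methoxymethyl member shifts by 0.0 kcal/mol, the one of the dimethoxymethyl member by +0.6 kcal/mol; that takes the difference from +0.9 kcal/mol to +1.5 kcal/mol: a change of 0.6 kcal/mol.

For 297 counted pairs from 203 reactions of the class, a reaction energy shifts by 0.6 kcal/mol in the median, a difference by 0.4 kcal/mol (sizes only); eight in ten differences change by 0.9 kcal/mol at most; 148 pairs can be ranked in the gas phase, and in the conductor-like model of acetonitrile the ranking is unchanged in 124, reversed in none and lost, as too close, in 24; this pair is one of the pairs counted for the class.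

For a pair of the class that was not counted, no correction is applied: the difference in the gas phase is taken over in the conductor-like model of acetonitrile, and eight times out of ten that misses by 0.9 kcal/mol or less; the lower member stays the lower in 124 of 148 pairs that can be ranked; a difference changes by 0.4 kcal/mol in the median, a reaction energy on its own shifts by 0.6 kcal/mol: more, though not twice as much; what is measured is the change of medium, not the error of the continuum model.

In this pair the difference changes by 0.6 kcal/mol, within the rule's 0.9 kcal/mol; no ranking can be given in the gas phase; in the conductor-like model of acetonitrile the methoxymethyl member is the lower.

How often such an estimate holds was counted on some computed cases of the class; for further cases it may hold less often.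

The gas-phase reaction energies are better taken from ωB97M-V/def2-TZVP, which on the same geometries gives -55.1 kcal/mol for the methoxymethyl member and -54.3 kcal/mol for the dimethoxymethyl member.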